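Student: When `NCCO` meets `CC(C)(C)C#N`, which bonds change, and what does the saddle point look like?

Tutor: Read the drawings before anything else. In the amino alcohol, `N[CH2:8][CH2:2][OH:6]`, C8 carries the amino group and is bonded to C2, and C2 carries the hydroxyl oxygen O6 with its hydrogen H6. In the nitrile, `CC(C)(C)[C:4]#[N:1]`, C4 bears a tert-butyl group and is triply bonded to N1. The products are `[O:6]=[CH2:2]` and `CC(C)(C)/[C:4](=[N:1]/[H])[CH2:8]N`. Two bonds form, C4-C8 and N1-H6. Two bonds break, C2-C8 and O6-H6. C2-O6 rises to a double bond, and C4-N1 drops to a double bond. The reacting atoms form a ring of six atoms at the transition state. What remains open is how long the four forming and breaking bonds are there, how far each has come, and which side the saddle point looks like.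

The RGD1 data set gives the saddle point and the energies: electronic energies at B3LYP-D3/TZVP in the gas phase, each side as the set optimised it, each molecule on its own. Ours, on the set's geometries, are the bond orders (Wiberg, IAO basis) and the IAO charges, at B3LYP-D3(BJ)/def2-SVP. The set assigned the saddle point to this reaction with a trained classifier, and it reports no path followed from it at a DFT level.

For the distances, the optimised structure has 2.34 Å for C4-C8 and 1.18 Å for N1-H6 and 2.28 Å for C2-C8 and 1.33 Å for O6-H6 at the transition state. How far has each of the new bonds come? On the carbon-carbon one, C4-C8 stands at 30% of its change in bond order, and on the bond to hydrogen, N1-H6 stands at 62% of its change in bond order. The two breaking bonds come next: C2-C8 stands at 60% of its change in bond order, and O6-H6 stands at 64% of its change in bond order. Set side by side, at the transition state, C4-C8 is less advanced than C2-C8, while at the transition state, O6-H6 and C2-C8 are about equally far along. Which side does this picture look like? Computed over all four, on average the four forming and breaking bonds stand at 54% of their change in bond order at the transition state, and this is a central transition state.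

Now, how high is it? The calculation finds a 71.2 kcal/mol barrier above the separate reactants. How do the two sides compare? The comparison yields a reaction energy that comes to 13.1 kcal/mol. For the back reaction, formaldehyde and the imine face a reverse barrier above the separate products that comes to 58.0 kcal/mol. A second calculation, at the more reliable ωB97M-V/def2-TZVP//B3LYP-D3(BJ)/def2-SVP and with each molecule at its lowest located minimum, gives this step a forward barrier of 81.0 kcal/mol.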